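In `C[N+:1]([B-:3](F)(F)[CH2:2][C:8](C(F)(F)F)=[CH2:9])=[CH2:4]>>C[N:1]([B:3](F)F)[CH2:4][CH2:9][C:8](C(F)(F)F)=[CH2:2]`, the bond to be made is C9-C4 and the bond to be broken is C2-B3. The step drawn here, read from left to right, is a transfer of the allyl group from boron to the imine carbon within the adduct of an allylborane with an imine, over a ring of six, giving an aminoborane. The left side is one molecule, `[CH2:9]=[C:8]([CH2:2][B-:3](F)(F)[N+:1](=[CH2:4])C)C(F)(F)F`, in which N1 is bonded to B3 and carries a double bond to the methylene carbon C4 of the imine part. The drawing places a positive formal charge on N1 and a negative formal charge on B3. The allyl group is attached to B3 through its methylene carbon C2, and its carbon-carbon double bond joins C8 to the terminal methylene carbon C9. A trifluoromethyl group stands on C8, two fluorine atoms stand on B3, and a methyl group stands on N1. The right side is again one molecule, `[CH2:2]=[C:8]([CH2:9][CH2:4][N:1](C)[B:3](F)F)C(F)(F)F`, a neutral aminoborane with no formal charges drawn. The new C9-C4 bond joins the methylene end of the allyl group to the former imine carbon, so a chain of carbon atoms runs from N1 through C4 and C9 to C8. With C2-B3 gone, B3 has three bonds. C8-C2 rises to a double bond, which makes C2 the terminal methylene carbon of the product. C9-C8 drops to a single bond, and N1-C4 drops to a single bond. The two reaction energies told here are taken between the reactant and the product, each at its lowest located minimum, as the product side's energy less the reactant side's; the class is one in which one molecule becomes another; energies, geometries and harmonic frequencies alike come from B3LYP-D3(BJ)/def2-SVP, gas phase. The electronic reaction energy of this step, -21.4 kcal/mol, becomes -19.4 kcal/mol with zero-point energy: the correction amounts to +2.0 kcal/mol. Every vibration keeps some energy even at absolute zero, its zero-point energy, and the correction is the change of that energy; as many molecules leave as entered, and what changes is how stiff the vibrations are. For the 17,607 computed steps of whatever class in which one molecule becomes another, the largest with 26 non-hydrogen atoms, the median of the corrections is 0.0 kcal/mol and four in five fall between -0.9 kcal/mol and +1.9 kcal/mol; for a step whose class is not counted, that gives the rule by the count of molecules: the electronic reaction energy as it stands, margin 1.9 kcal/mol. Among 192 counted steps of this class the median correction is +1.8 kcal/mol; +1.5 kcal/mol to +2.1 kcal/mol holds four in five; the step told here stands inside that range. The class's own rule puts the reaction energy with zero-point energy of a further step of the class at its electronic reaction energy plus 1.8 kcal/mol, margin 0.3 kcal/mol, and at least four in five of the counted corrections lie that near the median; what the margin covers is the correction's spread, not the error of a reaction energy. On this step the rule by the count of molecules adds nothing: -21.4 kcal/mol against -19.4 kcal/mol computed, 2.0 kcal/mol apart, outside the count's margin of 1.9 kcal/mol. With the class known, -21.4 kcal/mol plus 1.8 kcal/mol comes to -19.6 kcal/mol, which leaves 0.2 kcal/mol to the computed -19.4 kcal/mol, inside the class's margin of 0.3 kcal/mol; on this step the class's rule is the closer of the two.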